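How high is the barrier of this step, and what does its transition state look like, if one starts from the drawing alone?

Start with what the forecaster could see, and what it could not. It saw the structures, the bonds that change, the level and the medium; it saw no number of the calculation. Here is the step as it was drawn: `Clc1cccc(C/[CH:9]=[O+:3]/[BH3-:4])c1>>Clc1cccc(C[CH2:9][O:3][BH2:4])c1`.

As drawn, from left to right, this step is a hydride shift from boron to carbon in the Lewis adduct of a borane and a carbonyl compound.

Read the left side slowly. C9 is double-bonded to O3, which carries the positive formal charge. B4 is bound to O3, carries the negative formal charge and holds H4. C9 also bears a methylene group, and that group leads to the chlorophenyl ring. Going across the arrow, H4-C9 forms, B4-H4 breaks and C9-O3 drops to a single bond.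

Now follow the forecaster's thinking. The forecaster reasoned that the cationic oxygen would polarize the carbonyl strongly and that the anionic boron would give up its hydride easily. The forecaster expected a new carbon-hydrogen bond and a strong boron-oxygen bond to make the step strongly downhill. It reasoned that a step with so much driving force should cross its barrier easily. The forecaster expected an early transition state from that same driving force. It expected the boron-hydrogen bond to be stretched moderately at that point and the carbon-hydrogen bond to be still long.

With that in hand, let us take the calculation one question at a time, beginning with the energies. Barriers are counted from the reactant at its lowest located minimum; unless something else is named they are given in electronic energy, in the gas phase, at ωB97M-V/def2-TZVP//B3LYP-D3(BJ)/def2-SVP. Between the two sides of the step stands a reaction energy of -40.4 kcal/mol in electronic energy between the separate, relaxed molecules of the two sides at ωB97M-V/def2-TZVP//B3LYP-D3(BJ)/def2-SVP in the gas phase.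

You may also ask what a surrounding medium does to the climb. Going from the gas phase to a conductor-like polarizable continuum model of toluene at B3LYP-D3(BJ)/def2-SVP, in electronic energy, raises the barrier, counted from the reactant at its lowest located minimum, by 1.6 kcal/mol. Going from the gas phase to a conductor-like polarizable continuum model of acetonitrile at B3LYP-D3(BJ)/def2-SVP, in electronic energy, raises the barrier, counted from the reactant at its lowest located minimum, by 2.8 kcal/mol.

Now the height of the climb itself, method by method. With the saddle point and the minima on both sides kept as optimised at B3LYP-D3(BJ)/def2-SVP, the barrier in electronic energy above the reactant at its lowest located minimum in the gas phase comes to 15.6 kcal/mol at B3LYP-D3(BJ)/def2-SVP, 15.8 kcal/mol at B3LYP/6-31G(d), 13.8 kcal/mol at M06-2X/6-311+G(d,p), 14.9 kcal/mol at ωB97X-D/def2-SVP and 13.8 kcal/mol at ωB97M-V/def2-TZVP. The blind forecast of 8.0 kcal/mol for the barrier in electronic energy above the reactant at its lowest located minimum at ωB97M-V/def2-TZVP//B3LYP-D3(BJ)/def2-SVP in the gas phase lies 5.8 kcal/mol under the calculated value.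

Next, look at the geometry, one bond at a time. For the bond that breaks, the optimised structures have B4-H4 at 1.22 Å at the reactant end of the path and B4-H4 at 1.24 Å at the transition state. The forecast of 1.38 Å for B4-H4 is 0.14 Å longer than the calculated value.

For the bond that forms, the calculation has H4-C9 at 1.10 Å at the product end of the path and H4-C9 at 2.12 Å at the transition state. The forecast of 1.50 Å for H4-C9 is 0.62 Å shorter than the calculated value.

That leaves your question about the look of the saddle point, and for it we need bond orders. By bond order is meant the Wiberg bond order in the IAO basis, by charge the IAO charge, at B3LYP-D3(BJ)/def2-SVP. The two bonds that carry the moving hydrogen appear as H4-C9 with a bond order of 0.05 at the transition state and B4-H4 with a bond order of 0.89. Around the oxygen, the same structure has C9-O3 with a bond order of 1.56 and B4-O3 with a bond order of 0.53.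

How far have the first two come? H4-C9 has covered 3% of the way to its product bond order, and B4-H4 has covered 8% of the way to its product bond order. The two forming and breaking bonds have made 5% of their change in bond order on average, and the calculation assigns a synchronicity of 0.55 at the transition state. Along the whole path, the path has a single stage. The blind forecast that the transition state would be early holds: the saddle point is early.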